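`CO[C@H:8]1[CH:1]=[C:5](Oc2ccccc2)[C:4]1=O`

I start with the drawing. The four-membered ring holds C8, C1, C5 and C4. C8 carries the methoxy group and one hydrogen. C5 carries the phenoxy group. C4 carries the carbonyl oxygen and sits between C5 and C8. C5 and C1 share the ring's double bond, and C1 has one hydrogen. Now the step as drawn: `CO[C@H:8]1[CH:1]=[C:5](Oc2ccccc2)[C:4]1=O>>CO/[CH:8]=[CH:1]/[C:5](Oc1ccccc1)=[C:4]=O`. As drawn, from left to right, this step is an electrocyclic ring opening of a cyclobutenone to a vinylketene.

Which bonds must change? C4-C8 breaks, so the ring opens. C1-C8 rises to a double bond. C5-C1 drops to a single bond. C4-C5 rises to a double bond. The methoxy group stays on C8, and the phenoxy group stays on C5. The phenyl ring takes no part.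

I fix the structures next. The saddle point and the minima on both sides were optimised at B3LYP-D3(BJ)/def2-SVP in gas phase. Every other level here is a single point on those structures. That leaves two open questions. How high is the barrier at each level? How far does each level stand from the level of the geometry?

Unless something else is named, an energy here is an electronic energy at B3LYP-D3(BJ)/def2-SVP in the gas phase, and a barrier is counted from the reactant at its lowest located minimum. I begin with the level of the geometry, where the calculation finds a barrier of 23.0 kcal/mol in electronic energy above the reactant at its lowest located minimum at B3LYP-D3(BJ)/def2-SVP in the gas phase. The two sides of the step are separated by a reaction energy of 2.5 kcal/mol in electronic energy between the separate, relaxed molecules of the two sides at B3LYP-D3(BJ)/def2-SVP in the gas phase.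

I take the next level. For the saddle point I now have a barrier of 23.5 kcal/mol in electronic energy above the reactant at its lowest located minimum at B3LYP/def2-SVP//B3LYP-D3(BJ)/def2-SVP in the gas phase. For the two sides I have a reaction energy of 3.3 kcal/mol in electronic energy between the separate, relaxed molecules of the two sides at B3LYP/def2-SVP//B3LYP-D3(BJ)/def2-SVP in the gas phase. In electronic energy in the gas phase, the change from B3LYP-D3(BJ)/def2-SVP to B3LYP/def2-SVP//B3LYP-D3(BJ)/def2-SVP moves the barrier, counted from the reactant at its lowest located minimum, by 0.6 kcal/mol, which counts as about the same.

On to the third level. Here the step has a barrier of 27.0 kcal/mol in electronic energy above the reactant at its lowest located minimum at M06-2X/def2-TZVP//B3LYP-D3(BJ)/def2-SVP in the gas phase. The two sides show a reaction energy of 3.6 kcal/mol in electronic energy between the separate, relaxed molecules of the two sides at M06-2X/def2-TZVP//B3LYP-D3(BJ)/def2-SVP in the gas phase. In electronic energy in the gas phase, the change from B3LYP-D3(BJ)/def2-SVP to M06-2X/def2-TZVP//B3LYP-D3(BJ)/def2-SVP raises the barrier, counted from the reactant at its lowest located minimum, by 4.1 kcal/mol.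

One level remains. The saddle point comes out with a barrier of 27.9 kcal/mol in electronic energy above the reactant at its lowest located minimum at ωB97M-V/def2-TZVP//B3LYP-D3(BJ)/def2-SVP in the gas phase. The step as a whole carries a reaction energy of 6.2 kcal/mol in electronic energy between the separate, relaxed molecules of the two sides at ωB97M-V/def2-TZVP//B3LYP-D3(BJ)/def2-SVP in the gas phase. In electronic energy in the gas phase, the change from B3LYP-D3(BJ)/def2-SVP to ωB97M-V/def2-TZVP//B3LYP-D3(BJ)/def2-SVP raises the barrier, counted from the reactant at its lowest located minimum, by 5.0 kcal/mol.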